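In `[O:8]=[CH2:3].[H]/N=[C:5](/C)[OH:4]>>[H]/N=[C:5](/C)[O:8][CH2:3][OH:4]`, the bonds to make are C3-O4 and C5-O8 and the bond to break is C5-O4, while C3-O8 drops to a single bond. The bonds that change in this step: two carbon-oxygen bonds form, a carbon-oxygen bond breaks and a carbon-oxygen double bond becomes a single bond; the members of its class, steps that start from two molecules, drawn from a public data set and recomputed here, share this pattern. In the steps of one class the same bonds change and the same ones share an atom; the members have at most 10 non-hydrogen atoms. Formaldehyde is one partner: C3 bears two hydrogens and is doubly bonded to O8. The other partner is acetimidic acid. Its C5 bears a methyl group, a double bond to a nitrogen with one hydrogen on it, and O4, a hydroxyl oxygen. Neither molecule carries a formal charge, and the drawing has six non-hydrogen atoms in all. Read as an exchange, the two oxygens trade carbons: O4 goes from C5 over to C3, and O8, the carbonyl oxygen of formaldehyde, takes up the place on C5 while staying bound to C3. At the saddle point, C3, O4, C5 and O8 form a ring of four atoms. In the product O8 is a new bridge between C5 and C3, and C3 now bears two oxygens and two hydrogens, with O4 as its hydroxyl group. On geometries from B3LYP-D3(BJ)/def2-SVP throughout: electronic energies in the gas phase, with barriers from the separated molecules. This step's barrier is 49.2 kcal/mol at B3LYP/def2-SVP and 45.4 kcal/mol at B3LYP-D3(BJ)/def2-SVP: it moves by -3.8 kcal/mol. That move has a median of -4.5 kcal/mol in its class (102 steps computed alike) and runs from -6.0 kcal/mol to -3.7 kcal/mol in eight of ten: this step lies inside that span. Take the barrier at B3LYP/def2-SVP of a next step computed alike and add the median of its class; the barrier at B3LYP-D3(BJ)/def2-SVP should lie within 1.5 kcal/mol of that: in the class itself that held for eight of ten or more of the steps. With nothing added this step's barriers at B3LYP/def2-SVP and at B3LYP-D3(BJ)/def2-SVP lie 3.8 kcal/mol apart; the sum with the median, 44.7 kcal/mol, is 0.7 kcal/mol off, within the allowance. This step is one of the 102 steps counted.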